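The reaction is drawn as `C[Si](C)(C)Oc1cc[c:3](-[c:7]2[n:8][o:6][c:9](=O)[o:4]2)cn1>>C[Si](C)(C)Oc1cc[c:3]([N:8]=[C:7]=[O:4])cn1.O=[C:9]=[O:6]`. C3, a carbon of a pyridine ring, carries the five-membered dioxazolone ring through the bond C3-C7, and its two neighbours in the pyridine are ring carbons that each bear hydrogen. The step drawn here, read from left to right, is a loss of carbon dioxide from a dioxazolone to an isocyanate (the Lossen type). The five atoms of the dioxazolone run C7, N8, O6, C9, O4 and back to C7. C7 is the ring carbon attached to the pyridine, and it stands between N8 and O4. C9 stands between O6 and O4 and bears a carbonyl oxygen outside the ring; that oxygen carries no label and stays on C9. N8 is bonded to C7 and O6 and bears no other group. The pyridine carbon para to C3 bears a trimethylsilyloxy group and is adjacent to the ring nitrogen. None of the bonds of this silyl ether changes in the step. Three bonds break: C3-C7, which detaches C7 from the pyridine, and N8-O6 and C9-O4, which open the dioxazolone at two points. One bond forms, C3-N8, and it places the nitrogen on the pyridine carbon that held C7. C7-O4 rises to a double bond, and O6-C9 rises to a double bond. C7 and N8 remain bonded to each other. The pyridine in `C[Si](C)(C)Oc1cc[c:3]([N:8]=[C:7]=[O:4])cn1` now bears at C3 the chain of N8, C7 and O4, with C7 as its central carbon, and C9 leaves with O6 and its carbonyl oxygen as `O=C=O`. Electronic energies in the gas phase, barriers from the reactant at its lowest located minimum; both levels on geometries from B3LYP-D3(BJ)/def2-SVP. This step's barrier is 41.3 kcal/mol at B3LYP-D3(BJ)/def2-SVP and 44.4 kcal/mol at ωB97M-V/def2-TZVP: it moves by +3.1 kcal/mol. The 132 steps of its class computed alike show +3.4 kcal/mol in the median for that change, eight of ten between +2.7 kcal/mol and +4.7 kcal/mol: this step lies inside that span. Add the class's median to a barrier at B3LYP-D3(BJ)/def2-SVP: in eight of ten or more of these steps the sum lay within 1.3 kcal/mol of the barrier at ωB97M-V/def2-TZVP; on a next step of the class allow for as much. On this step itself 41.3 kcal/mol with the median added gives 44.7 kcal/mol, 0.3 kcal/mol from the 44.4 kcal/mol at ωB97M-V/def2-TZVP: within that allowance.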